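`COC(=O)C[NH+:1](CC(=O)OC)[BH3-:7].[CH2:9]=[O:4]`

What does swapping the two groups on N1 from (methoxycarbonyl)methyl to cyclopropyl do to the double hydrogen transfer onto formaldehyde?

Let us begin with what the drawings show. One member is `[BH3-:7][NH+:1](CC(=O)OC)CC(=O)OC`, the other is `[BH3-:7][NH+:1](C1CC1)C1CC1`, and the partner in both is formaldehyde, `C=O`. In each member, N1 carries H1, B7 and the two varied groups, and B7 carries H7. The step for the (methoxycarbonyl)methyl member runs as `COC(=O)C[NH+:1](CC(=O)OC)[BH3-:7].[CH2:9]=[O:4]>>COC(=O)C[N:1](CC(=O)OC)[BH2:7].[CH3:9][OH:4]`. H1-O4 and H7-C9 form, while H1-N1 and B7-H7 break. The varied groups therefore sit directly on N1, an atom that gives up a bond, and right next to B7, which gives up a bond as well. Each ester group stands one carbon away from N1, whereas each cyclopropyl ring is joined to N1 through a ring carbon.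

Working from these structures alone, the forecaster reasoned that the hydride transfer would decide the barrier. It expected each ester to pull electron density through the chain and away from the boron-hydrogen bond, and that would make H7 a poorer hydride donor. The forecaster argued that the ester oxygens could reach back to H1 in the free reactant, and that this stabilization would have to be given up at the transition state. Cyclopropyl groups should release some electron density toward nitrogen and should offer no such internal partner. The forecaster concluded that the cyclopropyl member would have the lower barrier, and it guessed a definite size for the gap.

The level is ωB97M-V/def2-TZVP//B3LYP-D3(BJ)/def2-SVP in the gas phase and the energies are given in electronic energy, unless something else is named; a barrier is counted from the separated molecules. On the direction of the effect, the blind forecast that the cyclopropyl member would have the lower barrier holds: the barrier in electronic energy above the separated molecules at ωB97M-V/def2-TZVP//B3LYP-D3(BJ)/def2-SVP in the gas phase for the cyclopropyl member, 0.1 kcal/mol, is lower than that for the (methoxycarbonyl)methyl member, 6.0 kcal/mol. The blind forecast of 2.5 kcal/mol for the gap by which the cyclopropyl member would lie below the other, both barriers taken in electronic energy above the separated molecules at ωB97M-V/def2-TZVP//B3LYP-D3(BJ)/def2-SVP in the gas phase, came out 3.4 kcal/mol too small. Side by side, the barrier in electronic energy above the separated molecules at ωB97M-V/def2-TZVP//B3LYP-D3(BJ)/def2-SVP in the gas phase of the cyclopropyl member lies 5.9 kcal/mol below that of the (methoxycarbonyl)methyl member.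

Now to each transition state. Bond orders are Wiberg bond orders in the IAO basis and charges are IAO charges, at B3LYP-D3(BJ)/def2-SVP. The varied groups stand on N1, and N1 holds H1. The optimised structures have H1-O4 at 1.38 Å and H7-C9 at 1.41 Å and H1-N1 at 1.13 Å and B7-H7 at 1.37 Å at the transition state of the (methoxycarbonyl)methyl member, and H1-O4 at 1.44 Å and H7-C9 at 1.41 Å and H1-N1 at 1.11 Å and B7-H7 at 1.36 Å at the transition state of the cyclopropyl member. The bond to ask about here is H1-O4. H1-O4 at the transition state of the cyclopropyl member, 1.44 Å, is longer than that bond at the transition state of the (methoxycarbonyl)methyl member, 1.38 Å. The remaining distances and the charges come next: the two members are about the same in the H7-C9 distance, the H1-N1 distance, the B7-H7 distance, the charge on H1, the charge on N1, the charge on B7, the charge on H7, the charge on C9 and the charge on O4, all at the transition state.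

Inside each transition state, the two bonds of H1 can be set against the two bonds of H7. For H1, at the transition state of the (methoxycarbonyl)methyl member, H1-O4 and H1-N1 are about equally far along, and H1-O4 and H1-N1 are about equally far along at the transition state of the cyclopropyl member. For H7, at the transition state of the (methoxycarbonyl)methyl member, B7-H7 and H7-C9 are about equally far along, and B7-H7 and H7-C9 are about equally far along at the transition state of the cyclopropyl member. Across the two hydrogens, at the transition state of the (methoxycarbonyl)methyl member, H1-O4 is less advanced than H7-C9, and at the transition state of the cyclopropyl member, H1-O4 is less advanced than H7-C9. As for the place of the saddle point on the path, the transition state is early in both members.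

The step ends in `CO` beside `BN(CC(=O)OC)CC(=O)OC` or `BN(C1CC1)C1CC1`. Here the reaction energy in electronic energy between the separate, relaxed molecules of the two sides at ωB97M-V/def2-TZVP//B3LYP-D3(BJ)/def2-SVP in the gas phase for the cyclopropyl member, -27.6 kcal/mol, is lower than that for the (methoxycarbonyl)methyl member, -25.5 kcal/mol. Finally, the barrier in electronic energy above the separated molecules at B3LYP-D3(BJ)/def2-SVP in the gas phase for the (methoxycarbonyl)methyl member, -1.1 kcal/mol, is higher than that for the cyclopropyl member, -7.6 kcal/mol.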